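`C/[N:6]=[N+:7](\C)[N-:1]C.C[CH:8]=[CH2:5]>>C[N:6]1[N:7](C)[N:1](C)[C@@H:8](C)[CH2:5]1`

`C/[N:6]=[N+:7](\C)[N-:1]C.N#CC[CH:8]=[CH2:5]>>C[N:6]1[N:7](C)[N:1](C)[C@@H:8](CC#N)[CH2:5]1`

The pair shown is made of two reactions of a single class: from left to right as drawn, a 1,3-dipolar cycloaddition of an azimine to an alkene each time.

The single change between the two structures is the group on C8: a methyl group in the methyl member, a cyanomethyl group in the cyanomethyl member. On the left-hand side of each reaction stand two separate molecules. One is the azimine, an open chain of three nitrogens, N6, N7 and N1, each carrying a methyl group, with a double bond N6-N7, a formal positive charge on N7 and a formal negative charge on N1. The other is the alkene, with a double bond C5-C8 between the methylene end C5 and the carbon C8. On the right-hand side stands one molecule, a saturated ring of five atoms, N6, N7, N1, C8 and C5, free of formal charges. The new bonds are N6-C5 and N1-C8 in both members. N6-N7 drops to a single bond, and C5-C8 drops to a single bond. The varied group sits directly on C8, an atom whose bonds change: on the left-hand side C8 is an alkene carbon, on the right-hand side the ring carbon bonded to N1 and C5. In the cyanomethyl member a methylene carbon links C8 to the cyano group, which stands one atom away from C8.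

For both members the reaction energy is taken between the separate, relaxed molecules of the two sides, right-hand side less left-hand side; the structures of reactants and products were optimised once, in the gas phase, and both media use them; the four reaction energies are electronic energies, computed at B3LYP-D3(BJ)/def2-SVP; lower means further towards the negative; at 1.0 kcal/mol or less apart, two reaction energies are too close to call.

The methyl member has a reaction energy of -28.8 kcal/mol in the gas phase, the cyanomethyl member one of -34.4 kcal/mol; the two differ by 5.6 kcal/mol, with the cyanomethyl member the lower.

In a conductor-like polarizable continuum model of acetonitrile the methyl member shows a reaction energy of -25.6 kcal/mol, the cyanomethyl member one of -31.3 kcal/mol; the two differ by 5.7 kcal/mol, with the cyanomethyl member the lower.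

The cyanomethyl member's reaction energy less the methyl member's equals the energy of an exchange on paper, in which the cyanomethyl member's reaction runs forwards and the methyl member's backwards.

The methyl member's reaction energy shifts by +3.2 kcal/mol between the gas phase and the conductor-like model of acetonitrile; the cyanomethyl member's shifts by +3.1 kcal/mol; the difference was -5.6 kcal/mol and becomes -5.7 kcal/mol: a change of 0.1 kcal/mol.

The count for this class covers 289 pairs built from 214 reactions: the median sizes are 6.1 kcal/mol for the shift of a reaction energy and 1.0 kcal/mol for the change of a difference; in eight pairs out of ten the change stays at 1.7 kcal/mol or less; 224 pairs can be ranked in the gas phase, and in the conductor-like model of acetonitrile the ranking is unchanged in 193, reversed in 1 and lost, as too close, in 30; this pair is part of that count.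

For a pair of the class that was not counted, the difference in the gas phase serves as the estimate in the conductor-like model of acetonitrile, to within 1.7 kcal/mol eight times out of ten; of the 224 ranked pairs the ranking survives in 193; single reaction energies are shifted at least twice as much, 6.1 kcal/mol against 1.0 kcal/mol in the median; whether the continuum model is right in itself, these counts do not say.

For this pair the rule is off by 0.1 kcal/mol, a miss within the 1.7 kcal/mol that covers eight pairs in ten; and the cyanomethyl member keeps the lower reaction energy from the gas phase to the conductor-like model of acetonitrile.

How often such an estimate holds was counted on some computed cases of the class; for further cases it may hold less often.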